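The ring of atoms in which the bonds change is the four-carbon ring of the reactant, and the reaction as drawn is `O[CH:6]1[CH:8]=[CH:7][CH:4]1O>>O/[CH:6]=[CH:8]/[CH:7]=[CH:4]/O`. What changes in this step is this: a carbon-carbon bond breaks, two carbon-carbon single bonds become double bonds and a carbon-carbon double bond becomes a single bond; the class of this step holds steps that start from one molecule, taken from a public data set and computed anew, that share one pattern of such changes with it. The sorting looks at the changing bonds and at which of them share an atom, at nothing beyond in the molecule; the members hold up to 10 non-hydrogen atoms. The reactant is a cyclobutene diol, and C6 and C4 are the two saturated members of its ring. C6 carries a hydroxyl group and one hydrogen, and is bonded to C8 and to C4. C4 carries a hydroxyl group and one hydrogen, and is bonded to C7 and to C6. C8 and C7 are joined by the double bond of the ring, and each of them bears one hydrogen. The two hydroxyl-bearing carbons are neighbours, and the drawing gives no configuration at either of them. The molecule carries no formal charge. In the step, C6-C4 breaks, and it is the one bond that is lost. C6-C8 rises to a double bond, C4-C7 rises to a double bond, and C8-C7 drops to a single bond. At the saddle point the reacting atoms C6, C8, C7 and C4 form a ring of four atoms. The product is an open chain of four carbons with C6 and C4 at its ends. Each end now bears its hydroxyl group and one hydrogen on a double-bonded carbon, and both double bonds are drawn trans. The two barriers are taken from the minimum at the reactant end of the path; one level serves throughout, B3LYP-D3(BJ)/def2-SVP, for geometries and harmonic frequencies too; free energies are for an ideal gas at 1 atm, 298.15 K; in this class one molecule passes through the saddle point. The Gibbs free energy of activation is the electronic barrier plus the changes in zero-point energy and thermal enthalpy, plus the entropy term, which is minus the temperature times the change in entropy. This step's barrier is 16.8 kcal/mol in electronic energy and 15.8 kcal/mol in free energy: a correction of -1.0 kcal/mol. Four in five of 35 counted steps of the class show a correction from -2.6 kcal/mol to -1.0 kcal/mol, median -1.6 kcal/mol; this step's correction lies at the upper end of that range. For a further step of the class: its electronic barrier less 1.6 kcal/mol, margin 1.0 kcal/mol: enough in at least four of five counted steps. Applied here the rule yields 15.2 kcal/mol, the calculation 15.8 kcal/mol; that leaves 0.6 kcal/mol, which is inside the margin.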